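`C/[N+:1]([O-:3])=[CH:7]/C1CC1.C/[CH:9]=[CH:8]/C=O`

Two bonds have to be made in this step, C7-C9 and O3-C8. C7-N1 drops to a single bond and C9-C8 drops to a single bond. Here is the whole reaction as drawn, with the reacting atoms numbered: `C/[N+:1]([O-:3])=[CH:7]/C1CC1.C/[CH:9]=[CH:8]/C=O>>C[N:1]1[O:3][C@@H:8](C=O)[C@H:9](C)[C@@H:7]1C1CC1`. As drawn, from left to right, this step is a 1,3-dipolar cycloaddition of a nitrone to an alkene.

I read the left side partner by partner. In the nitrone `C/[N+:1]([O-:3])=[CH:7]/C1CC1`, N1 carries a methyl group and the formal positive charge, O3 carries the formal negative charge, and C7 carries one hydrogen and the cyclopropyl ring. In the alkene `C/[CH:9]=[CH:8]/C=O`, C9 carries a methyl group and C8 carries the formyl group. The right side, `C[N:1]1[O:3][C@@H:8](C=O)[C@H:9](C)[C@@H:7]1C1CC1`, holds a new ring of five atoms, running from N1 to O3, C8, C9, C7 and back to N1. Every group stays where it was: the methyl group on N1, the formyl group on C8, the methyl group on C9 and the cyclopropyl ring on C7. So O3 ends up joined to the carbon with the formyl group, and C7 to the carbon with the methyl group. The transition state on this path is endo, with formyl as the reference group, and s-cis. What I want from the calculation is a height and a sequence for those two new bonds.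

Some ground rules for the numbers: unless something else is named, an energy here is an electronic energy at B3LYP-D3(BJ)/def2-SVP in the gas phase and a barrier is counted from the complex of the two partners. For the bonds, by bond order is meant the Wiberg bond order in the IAO basis, by charge the IAO charge.

Take the atom pairs C7 with C9 and O3 with C8: the point at 1% of the stretch of the path in which the bonds change has an electronic energy at B3LYP-D3(BJ)/def2-SVP in the gas phase of 5.6 kcal/mol above the complex of the two partners, with 2.68 Å for C7-C9 (bond order 0.07), 2.62 Å for O3-C8 (0.05).

Where does the transition state lie? The transition state is reached at 45% of the stretch of the path in which the bonds change, and judged by how far the bond changes have come, the transition state is early.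

How high is that point? The calculation gives a 16.4 kcal/mol barrier in electronic energy above the complex of the two partners at B3LYP-D3(BJ)/def2-SVP in the gas phase. Right beside it stands a 20.5 kcal/mol barrier in electronic energy above the complex of the two partners at ωB97M-V/def2-TZVP//B3LYP-D3(BJ)/def2-SVP in the gas phase.

Do C7-C9 and O3-C8 change together or one after the other? Along the path C7-C9 changes before O3-C8. Placed on the path, C7-C9 reaches half of its change at 43% of the stretch of the path in which the bonds change, and O3-C8 reaches half of its change at 68% of that stretch. The path has a single stage.

Which of the two new bonds has come further at the transition state? At the transition state, C7-C9 is further along than O3-C8. Look again at C7-C9 and O3-C8: the point at 45% of the stretch of the path in which the bonds change has an electronic energy at B3LYP-D3(BJ)/def2-SVP in the gas phase of 16.4 kcal/mol above the complex of the two partners, with 2.00 Å for C7-C9 (bond order 0.51), 2.28 Å for O3-C8 (0.26).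

The path goes on beyond the point at 45% of that stretch: the energy there is still 28.3 kcal/mol above the minimum at the product end of the path. The step has a reaction energy that comes to -11.9 kcal/mol in electronic energy between the minima at the two ends of the path at B3LYP-D3(BJ)/def2-SVP in the gas phase.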